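`O=[C:3]=[CH:2]F.FC(F)[CH:7]=[O:4]>>O=[C:3]1[C@H:2](F)[C@@H:7](C(F)F)[O:4]1`

`O=[C:3]=[CH:2]Cl.FC(F)[CH:7]=[O:4]>>O=[C:3]1[C@H:2](Cl)[C@@H:7](C(F)F)[O:4]1`

As drawn, from left to right, either reaction is a [2+2] cycloaddition of a ketene with a carbonyl compound to a beta-lactone.

The fluoro member and the chloro member share one partner, an aldehyde whose carbonyl carbon C7 is double-bonded to O4 and carries a hydrogen and a difluoromethyl group. The other partner in each is a ketene: its central carbon C3 is double-bonded to its own oxygen and to C2, and C2 carries one hydrogen and one halogen. In both reactions the C2-C7 bond forms and the C3-O4 bond forms, and as drawn no bond breaks outright. C2-C3 drops to a single bond, and C7-O4 drops to a single bond. The one group that is changed is the halogen on C2: fluorine in the fluoro member, chlorine in the chloro member. It sits directly on an atom that gains a bond. Each product is a beta-lactone, a four-membered ring of three carbons and one oxygen, with the halogen and the difluoromethyl group on neighbouring ring carbons.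

Each structure is the one optimised in the gas phase, with the solvent model added by a single-point calculation; the barriers are given in electronic energy, all of them at B3LYP-D3(BJ)/def2-SVP; a gap is called only where it is larger than 1.0 kcal/mol; both members' barriers are counted from the separated molecules. The fluoro member comes to a barrier of 7.1 kcal/mol in the gas phase, the chloro member to one of 11.9 kcal/mol; between the two lies a gap of 4.8 kcal/mol, the fluoro member being the lower. In a conductor-like polarizable continuum model of acetonitrile the barrier is 7.9 kcal/mol for the fluoro member and 12.5 kcal/mol for the chloro member: the fluoro member has the lower barrier, by 4.6 kcal/mol. Set against the gas phase, the conductor-like model of acetonitrile moves the fluoro member's barrier by +0.8 kcal/mol and the chloro member's by +0.6 kcal/mol; with its sign, as the chloro member's barrier less the fluoro member's, the gap reads +4.8 kcal/mol and then +4.6 kcal/mol: a move of 0.2 kcal/mol. For the 455 pairs counted in this class, which 355 reactions make up, a single barrier moves by a median of 0.9 kcal/mol, the gap of a pair by a median of 0.7 kcal/mol, signs left aside; eight of ten gaps stay within 1.5 kcal/mol; the order that is called in the gas phase, in 332 pairs, stands in the conductor-like model of acetonitrile in 306, is turned round in 5 and is too close to call in 21; this pair is among those counted. For a further pair of this class, the gap in the conductor-like model of acetonitrile is estimated as the gap in the gas phase, plus or minus 1.5 kcal/mol in eight cases of ten; a barrier by itself moves by 0.9 kcal/mol in the median, more than a gap (0.7 kcal/mol) but less than twice as far; these numbers are on the change of medium alone, not on how true the continuum model is. Worked on this pair: a move of 0.2 kcal/mol, within the allowance of 1.5 kcal/mol; the fluoro member has the lower barrier in the gas phase and in the conductor-like model of acetonitrile alike: the order holds.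

How often such an estimate holds was counted on some computed cases of the class; for further cases it may hold less often.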